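`C[O:8][C:7][O:4]C.C[SiH:1](C)C`

On seeing the structures, the eye goes straight to C7, the carbon between O4 and O8, which is bonded to nothing else: `C[O:8][C:7][O:4]C.C[SiH:1](C)C>>C[O:8][C@@H:7]([O:4]C)[Si:1](C)(C)C`. The step drawn here, read from left to right, is an insertion of a singlet carbene into the Si-H bond of a hydrosilane. Partner A is `C[O:8][C:7][O:4]C`, which bears O4, C7 and O8, and partner B is `C[SiH:1](C)C`, which bears Si1 and H1. In the product C7 carries Si1 and the former H1 as well as its two oxygens, so two bonds form, C7-Si1 and C7-H1, while Si1-H1 breaks.

The forecaster reasoned that the lone pairs on O4 and O8 would donate into the empty p orbital on C7. The forecaster thought that this donation would stabilize the carbene and make it a reluctant acceptor. The hydride-accepting part of the insertion should then be slowed. Against that, the forecaster judged the bond between silicon and hydrogen to be weak and polarizable, with hydridic character on H1. The forecaster thought the three methyl groups on Si1 would raise that character further, and it reasoned that the bond would suit even a reluctant acceptor. The forecaster inferred a figure for the barrier from these opposing effects. A stabilized carbene should also release less energy on reaction, and the forecaster concluded that the transition state would be central. The forecaster pictured H1 shared between Si1 and C7, and it thought the C7-Si1 contact would trail the hydrogen transfer and stay long.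

Now to the calculation. Energies are given in electronic energy at ωB97M-V/def2-TZVP//B3LYP-D3(BJ)/def2-SVP in the gas phase, unless something else is named, and a barrier is counted from the separated molecules. Getting the two partners into the shape of the saddle point comes at a price, and the price differs between them. The electronic distortion energy of partner B at B3LYP-D3(BJ)/def2-SVP in the gas phase, 21.1 kcal/mol, is larger than that of partner A, 4.7 kcal/mol. The 4.7 kcal/mol of electronic energy to distort partner A, the 21.1 kcal/mol of electronic energy to distort partner B and the electronic interaction energy of -12.2 kcal/mol between them add up to the barrier of 13.6 kcal/mol in electronic energy above the separated molecules at B3LYP-D3(BJ)/def2-SVP in the gas phase. Surroundings are the next question. Going from the gas phase to the SMD (solvation model based on density) continuum model of acetonitrile at B3LYP-D3(BJ)/def2-SVP, in electronic energy, raises the barrier, counted from the separated molecules, by 1.8 kcal/mol. Going from the gas phase to the SMD (solvation model based on density) continuum model of toluene at B3LYP-D3(BJ)/def2-SVP, in electronic energy, moves the barrier, counted from the separated molecules, by 0.0 kcal/mol, which counts as about the same. Next comes the height of the climb across the methods. The barrier in electronic energy above the separated molecules in the gas phase, always with the saddle point and the minima on both sides as optimised at B3LYP-D3(BJ)/def2-SVP, comes to 13.6 kcal/mol at B3LYP-D3(BJ)/def2-SVP, 13.9 kcal/mol at B3LYP-D3(BJ)/6-31G(d), 15.8 kcal/mol at M06-2X/6-311+G(d,p), 11.3 kcal/mol at PBE0-D3(BJ)/def2-TZVP and 16.1 kcal/mol at ωB97M-V/def2-TZVP. The blind forecast of 18.0 kcal/mol for the barrier in electronic energy above the separated molecules at ωB97M-V/def2-TZVP//B3LYP-D3(BJ)/def2-SVP in the gas phase lies 1.9 kcal/mol over the calculated value and counts as a hit.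

Geometry comes next, beginning with the new bond to silicon. The path closes with a C7-Si1 distance of 1.92 Å at the product end of the path, and on the way it passes through a C7-Si1 distance of 2.01 Å at the transition state. The forecast of 2.45 Å for C7-Si1 is 0.44 Å longer than the calculated value. The new bond to hydrogen closes with a C7-H1 distance of 1.12 Å at the product end of the path, and on the way it passes through a C7-H1 distance of 1.73 Å at the transition state. The forecast of 1.55 Å for C7-H1 is 0.18 Å shorter than the calculated value. The bond that is given up starts with an Si1-H1 distance of 1.50 Å at the reactant end of the path and passes through an Si1-H1 distance of 1.68 Å at the transition state.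

Lengths are one measure of the saddle point, and bond orders are another. Charges are IAO charges and bond orders are Wiberg bond orders in the IAO basis, at B3LYP-D3(BJ)/def2-SVP. The bond order of C7-Si1 at the transition state, 0.61, is larger than that of C7-H1, 0.36, and the bond being given up stands with a bond order of 0.46 for Si1-H1 at the transition state. The bonds from C7 to the two oxygens come in with a bond order of 1.18 for O8-C7 and a bond order of 1.14 for C7-O4. How far has each of the three reacting bonds come? C7-Si1 has made 74% of its change in bond order. C7-H1 has made 39% of its change in bond order, and Si1-H1 has made 50% of its change in bond order. The blind forecast that C7-Si1 would trail the hydrogen transfer does not hold. Along the path C7-H1 lags behind C7-Si1, and along the path Si1-H1 and C7-H1 change together. Along the path the bonds change in one stage. On average the three forming and breaking bonds stand at 54% of their change in bond order at the transition state. The blind forecast that the transition state would be central holds: the saddle point is central.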